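What does "the barrier" of this step mean, and which numbers can stand under that name for one and the same saddle point? The step as drawn is `C[B:7](C)[CH2:9][C:2](c1ccco1)=[O:4]>>C[B:7](C)[O:4][C:2](c1ccco1)=[CH2:9]`. On the left, B7 carries two methyl groups and is bonded to the methylene carbon C9. C9 is bonded to C2, and C2 holds the carbonyl oxygen O4 and a furan ring. On the right, B7 is bonded to O4 and keeps its two methyl groups, while C9 has become a terminal methylene end doubly bonded to C2. B7-O4 forms and B7-C9 breaks. C9-C2 rises to a double bond, and C2-O4 drops to a single bond. B7, C9, C2 and O4 are the reacting atoms; the methyl groups and the furan ring keep their bonds as drawn. The step drawn here, read from left to right, is a 1,3-shift of boron from carbon to oxygen in an alpha-boryl ketone.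

How high does the saddle point between these two structures lie? From where is that height counted? Does it stay one number when the level of theory or the medium changes? The answer takes the starting point, the level and the medium in turn.

Unless something else is named, an energy here is an electronic energy at ωB97M-V/def2-TZVP on geometries from B3LYP-D3(BJ)/def2-SVP in the gas phase, and a barrier is counted from the reactant at its lowest located minimum. On this convention the calculation finds a barrier of 9.7 kcal/mol in electronic energy above the reactant at its lowest located minimum at ωB97M-V/def2-TZVP//B3LYP-D3(BJ)/def2-SVP in the gas phase.

The path also has a starting point of its own, the structure at its reactant end. For the same saddle point, the count from there gives a barrier of 7.5 kcal/mol in electronic energy above the minimum at the reactant end of the path at ωB97M-V/def2-TZVP//B3LYP-D3(BJ)/def2-SVP in the gas phase.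

Next comes the level of theory. The barrier in electronic energy above the reactant at its lowest located minimum in the gas phase, always with the saddle point and the minima on both sides as optimised at B3LYP-D3(BJ)/def2-SVP, comes to 10.2 kcal/mol at B3LYP-D3(BJ)/def2-SVP, 7.8 kcal/mol at PBE0-D3(BJ)/def2-SVP, 12.0 kcal/mol at ωB97X-D/def2-TZVP and 9.7 kcal/mol at ωB97M-V/def2-TZVP. Two shifts can be set against the level that supplied the geometries. Going from B3LYP-D3(BJ)/def2-SVP to PBE0-D3(BJ)/def2-SVP//B3LYP-D3(BJ)/def2-SVP, in electronic energy in the gas phase, lowers the barrier, counted from the reactant at its lowest located minimum, by 2.4 kcal/mol. In the second case, going from B3LYP-D3(BJ)/def2-SVP to ωB97X-D/def2-TZVP//B3LYP-D3(BJ)/def2-SVP, in electronic energy in the gas phase, raises the barrier, counted from the reactant at its lowest located minimum, by 1.8 kcal/mol.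

The medium comes last. Going from the gas phase to a conductor-like polarizable continuum model of acetonitrile at B3LYP-D3(BJ)/def2-SVP, in electronic energy, raises the barrier, counted from the reactant at its lowest located minimum, by 1.1 kcal/mol. With the second model, going from the gas phase to the SMD (solvation model based on density) continuum model of acetonitrile at B3LYP-D3(BJ)/def2-SVP, in electronic energy, moves the barrier, counted from the reactant at its lowest located minimum, by 0.8 kcal/mol, which counts as about the same. Going from the gas phase to a conductor-like polarizable continuum model of toluene at B3LYP-D3(BJ)/def2-SVP, in electronic energy, moves the barrier, counted from the reactant at its lowest located minimum, by 0.6 kcal/mol, which counts as about the same. With the second model, going from the gas phase to the SMD (solvation model based on density) continuum model of toluene at B3LYP-D3(BJ)/def2-SVP, in electronic energy, moves the barrier, counted from the reactant at its lowest located minimum, by 0.6 kcal/mol, which counts as about the same.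

Where does the step lead? It ends at `C=C(OB(C)C)c1ccco1`, with boron on oxygen. The calculation shows a reaction energy of -18.4 kcal/mol in electronic energy between the minima at the two ends of the path at B3LYP-D3(BJ)/def2-SVP in the gas phase. It also shows a reaction energy of -17.8 kcal/mol in electronic energy between the minima at the two ends of the path at ωB97M-V/def2-TZVP//B3LYP-D3(BJ)/def2-SVP in the gas phase.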